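`O=[N+]([O-])c1ccc([C:3](/[CH:9]=[CH:4]\[CH3:6])=[O:7])cc1`

One group changes between our two structures, the group on C3, and nothing else does. On the board goes the 4-nitrophenyl member: `O=[N+]([O-])c1ccc([C:3](/[CH:9]=[CH:4]\[CH3:6])=[O:7])cc1>>O=[N+]([O-])c1ccc(/[C:3](=[CH:9]/[CH:4]=[CH2:6])[OH:7])cc1`. Beside it goes the propyl member: `CCC[C:3](/[CH:9]=[CH:4]\[CH3:6])=[O:7]>>CCC/[C:3](=[CH:9]/[CH:4]=[CH2:6])[OH:7]`.

Let us read the drawings. H6 leaves C6 and moves across to O7, so H6-C6 breaks and H6-O7 forms. Along the chain, C3-O7 drops to a single bond and C9-C3 rises to a double bond, while C4-C9 drops to a single bond and C6-C4 rises to a double bond. C3 keeps its three neighbours throughout. It carries the group we have changed, and it is bonded directly to O7, the atom that receives H6. The varied group therefore sits next to an atom that gains a bond, and it sits on neither end of the bond that breaks.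

That leaves us with some open questions. How high is the barrier in each member? What happens to the moving hydrogen at each transition state? And where does each step end?

We begin by fixing our terms: the level is ωB97M-V/def2-TZVP//B3LYP-D3(BJ)/def2-SVP in the gas phase, the energies are given in electronic energy and a barrier is counted from the reactant at its lowest located minimum, unless something else is named. Now the barrier itself: going from the 4-nitrophenyl member to the propyl member raises the barrier in electronic energy above the reactant at its lowest located minimum at ωB97M-V/def2-TZVP//B3LYP-D3(BJ)/def2-SVP in the gas phase by 1.8 kcal/mol, from 30.0 kcal/mol to 31.8 kcal/mol.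

We turn to the two transition states, and here by bond order is meant the Wiberg bond order in the IAO basis, by charge the IAO charge, at B3LYP-D3(BJ)/def2-SVP. O7 stands beside the changed group, so we start from H6-O7 and ask how it compares with H6-C6. We take the 4-nitrophenyl member: at the transition state of the 4-nitrophenyl member, H6-C6 and H6-O7 are about equally far along. We put the question to the propyl member: at the transition state of the propyl member, H6-C6 and H6-O7 are about equally far along.

Where on the path does the saddle point stand? The transition state is central in both members.

What about the charges on the reacting atoms, and how evenly do the bonds change? The two members are about the same in the mean share of their change in bond order that the two forming and breaking bonds have made, the charge on H6, the charge on C6, the charge on O7 and the synchronicity, all at the transition state.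

Where does the step end? The 4-nitrophenyl enol comes out with a reaction energy of 8.9 kcal/mol in electronic energy between the reactant and the product, each at its lowest located minimum at ωB97M-V/def2-TZVP//B3LYP-D3(BJ)/def2-SVP in the gas phase for the 4-nitrophenyl member. The propyl enol comes out with a reaction energy of 9.9 kcal/mol in electronic energy between the reactant and the product, each at its lowest located minimum at ωB97M-V/def2-TZVP//B3LYP-D3(BJ)/def2-SVP in the gas phase for the propyl member.

Back to the barriers once more, this time from the method that supplied the geometries: the barrier in electronic energy above the reactant at its lowest located minimum at B3LYP-D3(BJ)/def2-SVP in the gas phase for the propyl member, 29.1 kcal/mol, is higher than that for the 4-nitrophenyl member, 26.9 kcal/mol.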